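In `C[Si](C)(C)C[C@H:4]1[CH2:3][CH2:6][C:1]1=O>>C[Si](C)(C)C[CH:4]=[C:1]=O.[CH2:3]=[CH2:6]`, the bonds to be broken are C4-C3 and C6-C1, and the bonds to be made double are C4-C1 and C3-C6.

As drawn, from left to right, this step is a [2+2] cycloreversion of a cyclobutanone to a ketene and an alkene.

What does the reactant hold at these atoms? Its four-membered ring runs from C1 to C4, on to C3, on to C6 and back to C1. C1 is the carbonyl carbon, with its oxygen outside the ring. C3 and C6 are methylene carbons, each with two hydrogens. C4 is the stereocentre of the ring: it bears one hydrogen and a methylene group that links it to a silicon atom with three methyl groups.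

What is new in the products? The ring has given way to two separate molecules. In the ketene, C1 now has two neighbours, C4 and the oxygen, and C4 is a stereocentre no more. In the ethene, C3 and C6 are the two methylene ends, each with one carbon neighbour.

Geometries from B3LYP-D3(BJ)/def2-SVP; on them electronic energies in the gas phase, barriers from the reactant at its lowest located minimum.

At M06-2X/def2-TZVP this step's barrier is 49.8 kcal/mol, at ωB97M-V/def2-TZVP 53.0 kcal/mol: a move by +3.2 kcal/mol.

For that change the class's median is +2.2 kcal/mol over 44 steps computed alike; eight of ten lie between +1.9 kcal/mol and +3.2 kcal/mol; this step lies at the upper edge of that span.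

The barrier at ωB97M-V/def2-TZVP of a next step computed alike is estimated by its barrier at M06-2X/def2-TZVP with the class's median added, give or take 1.0 kcal/mol: eight of ten or more of the counted steps lay inside.

This step's own barriers, 49.8 kcal/mol at M06-2X/def2-TZVP and 53.0 kcal/mol at ωB97M-V/def2-TZVP, differ by 3.2 kcal/mol; the sum with the median, 52.0 kcal/mol, is 1.0 kcal/mol off, within the allowance.

The 44 steps counted include this step.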